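I start from the drawing: `CO/[CH:2]=[CH:1]\[CH:3]=[CH2:6].FC[CH:4]=[O:8]>>CO[C@@H:2]1[CH:1]=[CH:3][CH2:6][O:8][C@H:4]1CF`. C2 carries the methoxy group and stands at one end of the four-carbon chain. C6 stands at the other end. C4 is the carbonyl carbon, double-bonded to O8. C2-C4 forms and C6-O8 forms, and a ring of six atoms closes. C1-C3 rises to a double bond. C2-C1, C3-C6 and C4-O8 each drop to a single bond.

Now the one change. Both members share the diene `C=C/C=C\OC`. The fluoro member uses `[O:8]=[CH:4]CF`: the carbon next to C4 bears one fluorine. The difluoromethyl member uses `[O:8]=[CH:4]CC(F)F`: the carbon next to C4 is a methylene, and the difluoromethyl group stands on it. I place the change on the substituent of C4, off the reacting atoms themselves.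

What should that do? The forecaster mistakenly reasoned that two fluorines would withdraw more strongly than one through the saturated carbon; here they stand a carbon farther from C4 and withdraw less from it than the single fluorine does. It expected that supposedly stronger pull to lower the carbonyl's empty orbital and to stabilise the negative charge growing on O8. It expected some repulsion between the fluorines and the methoxy oxygen's lone pairs as a penalty. The forecaster judged that the electronic gain should outweigh that penalty. The forecaster expected the difluoromethyl member to have the lower barrier, and it guessed a definite size for the gap.

I need one convention before any energy: unless the sentence names something else, read every energy as electronic energy at ωB97M-V/def2-TZVP on geometries from B3LYP-D3(BJ)/def2-SVP in the gas phase and every barrier as measured from the separated molecules. The blind forecast that the difluoromethyl member would have the lower barrier does not hold: the barrier in electronic energy above the separated molecules at ωB97M-V/def2-TZVP//B3LYP-D3(BJ)/def2-SVP in the gas phase for the difluoromethyl member, 28.8 kcal/mol, is higher than that for the fluoro member, 26.5 kcal/mol. Now the difference itself. The barrier in electronic energy above the separated molecules at ωB97M-V/def2-TZVP//B3LYP-D3(BJ)/def2-SVP in the gas phase of the difluoromethyl member lies 2.3 kcal/mol above that of the fluoro member. The blind forecast of 1.0 kcal/mol for the gap by which the difluoromethyl member would lie below the other, both barriers taken in electronic energy above the separated molecules at ωB97M-V/def2-TZVP//B3LYP-D3(BJ)/def2-SVP in the gas phase, came out 3.3 kcal/mol too large.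

I turn to the two transition states and set them side by side. Both are endo, with the reacting atoms in a ring of six. C4 bears the changed group. The bond I ask about is C2-C4, then C6-O8, then the charges on the atoms that take the new bonds. I fix the terms: bond orders are Wiberg bond orders in the IAO basis and charges are IAO charges, at B3LYP-D3(BJ)/def2-SVP. The two members are about the same in the C2-C4 distance, the C6-O8 distance, the charge on C2, the charge on C6, the charge on C4 and the charge on O8, all at the transition state. Next I place the saddle point along the path. The transition state is central in both members.

The path ends at the new ring, `CO[C@@H]1C=CCO[C@H]1CF` for the fluoro member and `CO[C@@H]1C=CCO[C@H]1CC(F)F` for the difluoromethyl member. The reaction energy in electronic energy between the separate, relaxed molecules of the two sides at ωB97M-V/def2-TZVP//B3LYP-D3(BJ)/def2-SVP in the gas phase for the fluoro member, -26.7 kcal/mol, and that for the difluoromethyl member, -26.8 kcal/mol, are about the same. I close with the geometry's own level. The barrier in electronic energy above the separated molecules at B3LYP-D3(BJ)/def2-SVP in the gas phase for the difluoromethyl member, 22.3 kcal/mol, is higher than that for the fluoro member, 20.6 kcal/mol.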